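In `[CH:2]#[N+:9][O-:3].CN(C)C(=O)[C:4]#[N:1]>>CN(C)C(=O)[c:4]1[o:3][n:9][cH:2][n:1]1` two bonds have to form, C2-N1 and O3-C4, and none is drawn as breaking.

As drawn, from left to right, this step is a 1,3-dipolar cycloaddition of a nitrile oxide to a nitrile.

Partner A is `[CH:2]#[N+:9][O-:3]`, which bears C2, O3 and N9, and partner B is `CN(C)C(=O)[C:4]#[N:1]`, which bears N1 and C4.

In partner A, C2 carries a hydrogen and is triply bonded to N9, and N9 carries O3, with a formal positive charge on N9 and a formal negative charge on O3. In partner B, C4 carries the dimethylamide group and is triply bonded to N1. The product is a five-membered ring in which O3 is bonded to C4 and N1 to C2, with the dimethylamide group outside the ring on C4.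

Does the path to that ring pass through an intermediate, or through a single saddle point? The path runs in one stage. The saddle point has a single imaginary frequency of 463i cm-1.

How long are the two forming bonds at that point? The optimised structure has C2-N1 at 1.96 Å and O3-C4 at 2.34 Å at the transition state. The finished ring has a C2-N1 distance of 1.37 Å at the product end of the path and an O3-C4 distance of 1.34 Å.

How far has each bond come? As a measure for this and for what comes next, the bond orders are of Wiberg's kind, in the IAO basis and the charges are IAO charges, at B3LYP-D3(BJ)/def2-SVP. C2-N1 has covered 30% of the way to its product bond order at the transition state, and O3-C4 has covered 16% of the way to its product bond order.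

Which of the two moves first along the path? Along the path C2-N1 changes before O3-C4.

Where does the saddle point lie between the two ends? On average the two forming bonds stand at 23% of their change in bond order at the transition state, and the saddle point is early.

What has become of the bonds already present in the partners? The saddle point holds C2-N9 with a bond order of 2.14 at the transition state, N1-C4 with a bond order of 2.59 and N9-O3 with a bond order of 1.38.

Does charge pass from one partner to the other? The saddle point carries a net charge of -0.02 e on partner A at the transition state and a net charge of 0.02 e on partner B at the transition state.

Which pair of frontier orbitals lies closer in energy? The gap from the HOMO of partner B to the LUMO of partner A at B3LYP-D3(BJ)/def2-SVP, 7.8 eV, is larger than the gap from the HOMO of partner A to the LUMO of partner B at B3LYP-D3(BJ)/def2-SVP, 6.0 eV.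

How high is the barrier? For the energies, what follows is electronic energy at ωB97X-D/def2-TZVP on geometries from B3LYP-D3(BJ)/def2-SVP in the gas phase wherever nothing else is named, with each barrier counted from the separated molecules. The calculation gives a barrier in electronic energy above the separated molecules at ωB97X-D/def2-TZVP//B3LYP-D3(BJ)/def2-SVP in the gas phase that comes to 16.3 kcal/mol.

How does the cost divide between the partners? The 21.7 kcal/mol of electronic energy to distort partner A, the 1.7 kcal/mol of electronic energy to distort partner B and the electronic interaction energy of -13.1 kcal/mol between them add up to the barrier of 10.3 kcal/mol in electronic energy above the separated molecules at B3LYP-D3(BJ)/def2-SVP in the gas phase.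

Where does the step end? The ring closes with a -54.4 kcal/mol reaction energy in electronic energy between the separate, relaxed molecules of the two sides at ωB97X-D/def2-TZVP//B3LYP-D3(BJ)/def2-SVP in the gas phase.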